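`O=Cc1cccc([C:7]2=[CH:6][C:8](=[O:5])[C:4](=[O:10])[O:9]2)c1>>O=Cc1cccc([C:7]([CH:6]=[C:8]=[O:5])=[O:9])c1.[C-:4]#[O+:10]`

`CCc1cccc([C:7]2=[CH:6][C:8](=[O:5])[C:4](=[O:10])[O:9]2)c1>>CCc1cccc([C:7]([CH:6]=[C:8]=[O:5])=[O:9])c1.[C-:4]#[O+:10]`

The two reactions shown share their class: either one, taken from left to right as drawn, is a loss of carbon monoxide from a furan-2,3-dione to an alpha-oxoketene.

Single change between the two: the formyl member has a formyl group on the benzene ring where the ethyl member has an ethyl group. Left-hand side of each reaction: one molecule, with a five-membered ring that carries the benzene ring. Going round that ring by label: C7, C6, C8, C4, O9, back to C7. O5 is the carbonyl oxygen on C8, O10 the carbonyl oxygen on C4, and the benzene ring hangs on C7. Right-hand side of each: two molecules. One is carbon monoxide, made of C4 and O10. The other is an open chain: O9 on C7, C7 on C6, C6 on C8, C8 on O5, with the benzene ring on C7.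

Same bond changes in both members. Gone on the right-hand side: O9-C4 and C4-C8. O9-C7 rises to a double bond, and C8-C6 rises to a double bond. C6-C7 drops to a single bond. C4-O10, drawn double on the left, is drawn triple on the right.

The formyl group and the ethyl group each sit meta to the ring carbon that bears C7, on both sides of the reaction. That puts the changed group further off: on none of the atoms whose bonds change, and next to none of them.

Neither kind of energy has structures of its own: structures and harmonic frequencies are those of B3LYP-D3(BJ)/def2-SVP; what is compared throughout is the reaction energy at B3LYP-D3(BJ)/def2-SVP in the gas phase; reaction energies are ranked with their signs, the more negative being the lower, and not ranked at 1.0 kcal/mol or less apart; either member's reaction energy is a difference between the separate, relaxed molecules of the two sides: right-hand side less left-hand side; the conditions behind a free energy are an ideal gas at 1 atm for each molecule, and 298.15 K; both reactions split one molecule into two; the entropy gained with the new free motion enters only the free energy, with a minus sign.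

The reaction energies in electronic energy are 21.1 kcal/mol (the formyl member) and 22.7 kcal/mol (the ethyl member): a difference of 1.6 kcal/mol, and the formyl member lies lower.

Taken in free energy, the reaction energy is 5.3 kcal/mol in the formyl member's case and 6.6 kcal/mol in the ethyl member's: the formyl member is lower in reaction energy by 1.3 kcal/mol.

Subtracting the formyl member's reaction energy from the ethyl member's gives the energy of a formal exchange: the ethyl member's reaction forwards, the formyl member's backwards.

On going from electronic energy to free energy the reaction energy of the formyl member shifts by -15.8 kcal/mol, the one of the ethyl member by -16.1 kcal/mol; that takes the difference from +1.6 kcal/mol to +1.3 kcal/mol: a change of 0.3 kcal/mol.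

The count for this class covers 341 pairs built from 235 reactions: the median sizes are 15.7 kcal/mol for the shift of a reaction energy and 0.3 kcal/mol for the change of a difference; in eight pairs out of ten the change stays at 0.6 kcal/mol or less; a lower member is named in electronic energy in 196 pairs; in free energy that member stays lower in 188, gives way in none, and the call is too close in 8; this pair is part of that count.

For one more pair from the class, estimate the difference in free energy by the one in electronic energy; eight times out of ten the two lie within 0.6 kcal/mol; of the 196 ranked pairs the ranking survives in 188; the 0.3 kcal/mol of a difference compares with 15.7 kcal/mol for a reaction energy on its own: at least double; the 0.6 kcal/mol reflects how the differences scatter, not how accurate the harmonic treatment is.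

This pair's own difference changes by 0.3 kcal/mol between the two settings, within the rule's 0.6 kcal/mol; in electronic energy as in free energy, the lower reaction energy belongs to the formyl member.

How often such an estimate holds was counted on some computed cases of the class; for further cases it may hold less often.

On the same geometries the more reliable ωB97M-V/def2-TZVP gives electronic reaction energies of +13.2 kcal/mol for the formyl member and +14.7 kcal/mol for the ethyl member. In free energy that makes -2.6 kcal/mol for the formyl member, which is downhill, not uphill.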